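`C[C:4](=[CH:5][CH-:6][N+:2](c1ccccc1Cl)=[CH2:10])[CH3:9]>>C[C:4](/[CH:5]=[CH:6]\[N:2](c1ccccc1Cl)[CH3:10])=[CH2:9]`

`C[C:4](=[CH:5][CH-:6][N+:2](c1ccc([N+](=O)[O-])cc1)=[CH2:10])[CH3:9]>>C[C:4](/[CH:5]=[CH:6]\[N:2](c1ccc([N+](=O)[O-])cc1)[CH3:10])=[CH2:9]`

One class holds both reactions shown: taken from left to right as drawn, either one is a [1,6] shift of hydrogen from a methyl group, cis to the dipole on the far carbon of the vinyl group, to the methylene end of a vinyl azomethine ylide, giving an N-methyl-1-aminodiene.

The 2-chlorophenyl member and the 4-nitrophenyl member differ in a single group, the substituted phenyl ring on N2. In the 2-chlorophenyl member this ring carries a chlorine atom on the carbon next to the one bonded to N2; in the 4-nitrophenyl member it carries a nitro group on the carbon opposite that one. On the left-hand side of each reaction stands the vinyl azomethine ylide: N2 bears a positive formal charge and a double bond to the methylene carbon C10, C6 bears a negative formal charge, C5 is doubly bonded to C4, and C9, one of the two methyl carbons on C4, holds H9. On the right-hand side stands the aminodiene, with neither formal charge on N2 or C6. In both reactions H9-C10 forms and H9-C9 breaks, which makes C10 a methyl carbon on N2 and C9 a methylene end. C9-C4 rises to a double bond and C5-C6 rises to a double bond; C4-C5 drops to a single bond and N2-C10 drops to a single bond. On both sides the changed ring is bonded directly to N2, an atom whose bond to C10 changes. The chlorine atom and the nitro group stand further off, on that ring.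

Both reaction energies are defined alike: the difference between the reactant and the product, each at its lowest located minimum, with the left-hand side subtracted; only the medium changes; the reaction energies stay electronic and at B3LYP-D3(BJ)/def2-SVP; a difference of 1.0 kcal/mol or less is too close to call; above that, the lower reaction energy is the more negative or less positive one; structures are not part of the comparison: reactants and products are the gas-phase ones in both media.

The 2-chlorophenyl member has a reaction energy of -24.2 kcal/mol in the gas phase, the 4-nitrophenyl member one of -28.4 kcal/mol: the 4-nitrophenyl member is lower in reaction energy by 4.2 kcal/mol.

In a conductor-like polarizable continuum model of acetonitrile the reaction energy of the 2-chlorophenyl member is -23.4 kcal/mol and that of the 4-nitrophenyl member -29.7 kcal/mol; the difference comes to 6.3 kcal/mol, and the lower value belongs to the 4-nitrophenyl member.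

The 4-nitrophenyl member's reaction energy less the 2-chlorophenyl member's equals the energy of an exchange on paper, in which the 4-nitrophenyl member's reaction runs forwards and the 2-chlorophenyl member's backwards.

Between the gas phase and the conductor-like model of acetonitrile the shifts in reaction energy are +0.8 kcal/mol for the 2-chlorophenyl member, -1.3 kcal/mol for the 4-nitrophenyl member; the difference between the two changes by 2.1 kcal/mol, from -4.2 kcal/mol to -6.3 kcal/mol.

In this class, where 58 pairs of 63 reactions are counted, signs aside, the median is 0.8 kcal/mol for a reaction energy's shift and 1.3 kcal/mol for a difference's change, and 2.0 kcal/mol bounds the change in eight pairs out of ten; of 51 pairs with a lower member in the gas phase, that member is still the lower in the conductor-like model of acetonitrile in 51, the other one in none, and the call is too close in none; this pair was itself counted for the class.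

Given a further pair from this class, the difference in the gas phase is kept as the estimate in the conductor-like model of acetonitrile, with 2.0 kcal/mol either way covering eight cases out of ten; the ranking is kept in 51 of 51 ranked pairs; single reaction energies are shifted no more than differences in this class: 0.8 kcal/mol against 1.3 kcal/mol in the median; whether the continuum model is right in itself, these counts do not say.

The rule, applied to this pair, misses by 2.1 kcal/mol, outside the 2.0 kcal/mol allowed; the ranking is the same both times: the 4-nitrophenyl member lies lower in the gas phase and in the conductor-like model of acetonitrile.

How often such an estimate holds was counted on some computed cases of the class; for further cases it may hold less often.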